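`FC(F)[C:9]#[CH:6].C[B:7](Cl)[Cl:2]`

Two bonds have to be made, C9-B7 and C6-Cl2, and one has to be broken, B7-Cl2, in `FC(F)[C:9]#[CH:6].C[B:7](Cl)[Cl:2]>>C[B:7](Cl)/[C:9](C(F)F)=[CH:6]\[Cl:2]`. Read the drawing with care. In `[CH:6]#[C:9]C(F)F`, C9 carries the difluoromethyl group and C6 carries a hydrogen, and the two are joined by a triple bond. In `C[B:7](Cl)[Cl:2]`, B7 carries a methyl group and two chlorine atoms, and Cl2 is the one that moves. In `C[B:7](Cl)/[C:9](=[CH:6]\[Cl:2])C(F)F`, B7 is bonded to C9, Cl2 is bonded to C6, and C9-C6 is drawn as a double bond. As drawn, from left to right, this step is a haloboration of an alkyne, boron and the halogen adding to one side over four centres. The drawing leaves two matters open, and neither is taken on trust here: where the transition state lies on the path, and whether the bonds change together or one after the other.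

Terms come next: energies are given in electronic energy at B3LYP-D3(BJ)/def2-SVP in the gas phase and a barrier is counted from the complex of the two partners, unless something else is named. By bond order is meant the Wiberg bond order in the IAO basis, by charge the IAO charge.

Now the atoms. How far does C9 stand from B7, and C6 from Cl2, near the start of the stretch, and how firmly does B7 hold Cl2 there? At 2% of the stretch of the path in which the bonds change, the electronic energy at B3LYP-D3(BJ)/def2-SVP in the gas phase is 10.0 kcal/mol above the complex of the two partners, with C9-B7 at 2.47 Å (bond order 0.09), C6-Cl2 at 2.86 Å (0.01), B7-Cl2 at 1.79 Å (1.11).

Then the saddle point. Where exactly does it lie? 32% of the stretch of the path in which the bonds change lies before the transition state. And how high is it? In the calculation the step has a 21.7 kcal/mol barrier at B3LYP-D3(BJ)/def2-SVP in the gas phase, in electronic energy, above the complex of the two partners. Beside it stands a 23.2 kcal/mol barrier at ωB97M-V/def2-TZVP//B3LYP-D3(BJ)/def2-SVP in the gas phase, in electronic energy, above the complex of the two partners.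

A place on the path is one measure; how far have the bonds themselves moved at that saddle point? The three forming and breaking bonds have made 38% of their change in bond order at the transition state, on average: by that measure (under 40% early, over 60% late) it is early; where it lies on the way, in per cent of the stretch, is another measure. Do the new bonds keep pace there, or has C9-B7 got away from C6-Cl2? At the transition state, C9-B7 is further along than C6-Cl2. And how does B7-Cl2 stand against C9-B7? At the transition state, B7-Cl2 is less advanced than C9-B7.

What of the two bonds at Cl2: does C6-Cl2 wait for B7-Cl2, or do they move as a pair? Along the path C6-Cl2 and B7-Cl2 change together. Where does each of them reach the midpoint of its change? C6-Cl2 reaches half of its change at 43% of the stretch of the path in which the bonds change, and B7-Cl2 reaches half of its change at 45% of that stretch. The path has a single stage.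

Turn to Cl2 once more, between B7 and C6. Which of the two has the stronger claim on it past the saddle point? At 51% of the stretch of the path in which the bonds change, the electronic energy at B3LYP-D3(BJ)/def2-SVP in the gas phase is 12.7 kcal/mol above the complex of the two partners, with C9-B7 at 1.60 Å (bond order 0.83), C6-Cl2 at 2.07 Å (0.75), B7-Cl2 at 2.15 Å (0.51). At 51% of that stretch the path is not yet at its end: the energy there lies 29.7 kcal/mol above the minimum at the product end of the path. For the whole step, the calculation gives a -17.0 kcal/mol reaction energy at B3LYP-D3(BJ)/def2-SVP in the gas phase, in electronic energy, between the minima at the two ends of the path.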